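Two bonds have to break in `C[Si](C)(C)O[C:6]1=[CH:2][CH2:4][O:9][S@@:1](=O)[CH2:5]1>>C[Si](C)(C)O[C:6]([CH:2]=[CH2:4])=[CH2:5].O=[S:1]=[O:9]`, C5-S1 and C4-O9, and none is made between atoms that were apart: the other four changes are changes of bond order among atoms already joined. The step drawn here, read from left to right, is a retro-hetero-Diels-Alder loss of sulfur dioxide from a sultine to a diene. The reactant is a six-membered ring running S1, O9, C4, C2, C6, C5 and back to S1. S1 is a stereocentre as drawn, and it carries an unlabelled oxygen outside the ring, doubly bonded to it. C4 and C5 are both methylene carbons, C4 bonded to O9 and C5 bonded to S1. C2 carries one hydrogen and is doubly bonded to C6. C6 carries the trimethylsilyloxy group, attached through its oxygen, and that link is drawn the same on both sides of the arrow. The two carbons that part from the heteroatoms are each bonded to one end of the ring's double bond: C5 to C6, and C4 to C2. On the carbon side, C5-C6 rises to a double bond, C2-C4 rises to a double bond, and C6-C2 drops to a single bond. On the sulfur side, O9-S1 rises to a double bond. In the transition state the reacting atoms form a ring of six atoms, and its shape is endo. What is new in the organic product is a pair of carbon-carbon double bonds joined through C6-C2, with methylene ends at C4 and C5; the other product is sulfur dioxide, in which S1 bears O9 and the oxygen it already carried. Barriers from the reactant at its lowest located minimum, in electronic energy, in the gas phase, on geometries optimised at B3LYP-D3(BJ)/def2-SVP. Between B3LYP-D3(BJ)/def2-SVP and B3LYP-D3(BJ)/def2-TZVP this step's barrier moves by -4.3 kcal/mol: from 14.4 kcal/mol to 10.1 kcal/mol. In its class, 96 steps computed alike, the same change comes to -4.7 kcal/mol in the median and to between -5.3 kcal/mol and -3.3 kcal/mol in eight of ten: this step lies inside that span. In eight of ten or more of these steps the class's median, added to the barrier at B3LYP-D3(BJ)/def2-SVP, gave the barrier at B3LYP-D3(BJ)/def2-TZVP to within 1.4 kcal/mol: on a next step of the class computed alike allow for that much. On this step itself 14.4 kcal/mol with the median added gives 9.7 kcal/mol, 0.4 kcal/mol from the 10.1 kcal/mol at B3LYP-D3(BJ)/def2-TZVP: within that allowance; without the median added the miss is 4.3 kcal/mol; this step is itself among the 96 steps counted.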